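Bonds to make and break, read off the drawn step: `O=[S@@:9]1[O:2][CH2:3][CH:7]=[CH:8][C@H:1]1c1ccoc1>>O=[S:9]=[O:2].c1cc(/[CH:1]=[CH:8]/[CH:7]=[CH2:3])co1`. The step drawn here, read from left to right, is a retro-hetero-Diels-Alder loss of sulfur dioxide from a sultine to a diene.

The two bonds to lose are C1-S9 and C3-O2. Nothing new links atoms that were apart in the reactant; the new bonds on the product side are second bonds between neighbours. C1-C8 rises to a double bond, C7-C3 rises to a double bond, and O2-S9 rises to a double bond. C8-C7 drops to a single bond.

Now the molecules. The reactant is a six-membered ring of S9, O2, C3, C7, C8 and C1. S9 carries a second oxygen outside the ring, double-bonded to it. C1 carries one hydrogen and a furan ring, attached through a ring carbon one removed from the furan oxygen. C3 is a methylene, and C7 and C8 carry one hydrogen each. C1 and S9 are both drawn as stereocentres, and neither is one in the products.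

Two molecules stand on the product side. One is sulfur dioxide, made of S9, O2 and the outer oxygen. The other is an open-chain diene running C1, C8, C7, C3, with the furan ring on C1 and a methylene end at C3. Its double bond at the furan end is drawn trans.

Each reaction energy is taken between the separate, relaxed molecules of the two sides; all energies are electronic energies in the gas phase; only the level of the energy changes: the geometries are those of B3LYP-D3(BJ)/def2-SVP. The reaction energy of this step is 10.7 kcal/mol at B3LYP-D3(BJ)/def2-SVP, 5.4 kcal/mol at ωB97M-V/def2-TZVP; the shift is -5.3 kcal/mol. Over 326 counted steps of this class, the median shift is -5.8 kcal/mol, with eight of ten between -6.9 kcal/mol and -4.1 kcal/mol; this step, one of those counted, lies inside that span. As to a further step of the class, the class's rule gives its reaction energy at ωB97M-V/def2-TZVP as the one at B3LYP-D3(BJ)/def2-SVP less 5.8 kcal/mol, allowing 1.7 kcal/mol, as far as that span reaches from the median; it is the shift's spread that the margin measures: how near either level comes to the true value is another matter. This step by the rule: 10.7 kcal/mol less 5.8 kcal/mol comes to 4.9 kcal/mol, where ωB97M-V/def2-TZVP gives 5.4 kcal/mol; 0.5 kcal/mol apart, inside the margin.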